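Trust nothing yet but the drawing. `C[C:2]#[N+:7][S-:3].FC(F)(F)[N:8]=[CH2:1]>>C[C:2]1=[N:7][S:3][CH2:1][N:8]1C(F)(F)F`

Read the left side atom by atom. A methyl group sits on C2, and that carbon is joined by a triple bond to N7, which carries the formal positive charge. N7 is joined in turn to S3, the end of the chain, which carries the formal negative charge. The chain therefore runs C2, N7, S3, with the methyl group on C2 and nothing further on N7 or S3. In the other molecule a trifluoromethyl group sits on N8, and N8 is joined by a double bond to C1, a methylene end with two hydrogens. The three fluorines stand on the carbon next to N8, and C1 has no substituent beyond its hydrogens.

The product as drawn holds a five-membered ring. Walk round it and the atoms come as C2, N7, S3, C1 and N8, and back to C2. The methyl group stays on C2 and the trifluoromethyl group stays on N8. Two bonds form, C2-N8 and S3-C1, and each joins one molecule to the other. The drawing breaks no bond outright. N8-C1 drops to a single bond, and C2-N7 is drawn triple on the left and double on the right. The product carries no formal charge on N7 or S3.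

The step drawn here, read from left to right, is a 1,3-dipolar cycloaddition of a nitrile sulfide to an imine.

The drawing cannot vouch for distances or energies along the way. Those stay open: where the atoms of the new bonds stand, where the transition state lies, and how high it stands. Two conventions come before any number is accepted. The level is B3LYP-D3(BJ)/def2-SVP in the gas phase and the energies are given in electronic energy, unless something else is named; a barrier is counted from the complex of the two partners. The charges are IAO charges and the bond orders are of Wiberg's kind, in the IAO basis.

Now the atoms of the new bonds. On the way up, how far is C2 from N8, and S3 from C1? At 25% of the stretch of the path in which the bonds change the electronic energy at B3LYP-D3(BJ)/def2-SVP in the gas phase is 6.1 kcal/mol above the complex of the two partners, with C2-N8 at 2.36 Å (bond order 0.13), S3-C1 at 2.63 Å (0.27).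

Where, then, does the transition state lie? The transition state comes at 38% of the stretch of the path in which the bonds change.

How much of the change in bond order has been made there? The two forming bonds have made 30% of their change in bond order at the transition state, on average: by that measure (under 40% early, over 60% late) it is early; where it lies on the way, in per cent of the stretch, is another measure.

How high does that saddle point stand? The calculation finds a barrier in electronic energy above the complex of the two partners at B3LYP-D3(BJ)/def2-SVP in the gas phase that comes to 7.4 kcal/mol. Beside it stands a barrier in electronic energy above the complex of the two partners at ωB97M-V/def2-TZVP//B3LYP-D3(BJ)/def2-SVP in the gas phase that comes to 9.1 kcal/mol. The path has a single stage.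

Past that saddle point, what has become of C2-N8 and S3-C1? At 99% of the stretch of the path in which the bonds change the electronic energy at B3LYP-D3(BJ)/def2-SVP in the gas phase is 27.4 kcal/mol below the complex of the two partners, with C2-N8 at 1.46 Å (bond order 0.97), S3-C1 at 1.88 Å (0.94).

At 99% of that stretch the path is not yet at its end: the energy there lies 4.2 kcal/mol above the minimum at the product end of the path. The step has a -31.6 kcal/mol reaction energy in electronic energy between the minima at the two ends of the path at B3LYP-D3(BJ)/def2-SVP in the gas phase.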